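`CC(C)(C)Oc1cc[c:8](-[c:3]2[n:1][o:6][c:7](=O)[o:2]2)cn1`

I begin with what is drawn. The reactant holds a five-membered ring with a carbonyl group in it. Going round that ring I meet C3, N1, O6, C7 and O2. C7 bears the carbonyl oxygen. C3 is bonded to C8 of a pyridine ring. That pyridine ring also carries a tert-butoxy group. I write the step down: `CC(C)(C)Oc1cc[c:8](-[c:3]2[n:1][o:6][c:7](=O)[o:2]2)cn1>>CC(C)(C)Oc1cc[c:8]([N:1]=[C:3]=[O:2])cn1.O=[C:7]=[O:6]`.

As drawn, from left to right, this step is a loss of carbon dioxide from a dioxazolone to an isocyanate (the Lossen type).

I list the bonds. C8-N1 forms. C8-C3 breaks. N1-O6 breaks. C7-O2 breaks. I see O6 and C7 leave in carbon dioxide. I see C3, N1 and O2 stay in the isocyanate.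

I set out what the forecaster thought. The forecaster reasoned that N1-O6 would be the weakest link and should stretch first. C7-O2 would then give way and carbon dioxide would depart. The aryl group would then migrate from C3 to an electron-deficient N1. The forecaster expected that shift to need no separate barrier. It concluded that the path would run in two stages through one saddle. It expected C7-O2 to change before C8-N1. The forecaster judged that only N1-O6 would be substantially broken at the saddle, and that the saddle would be central. The forecaster guessed the barrier from the heating that such rings should need without a metal.

Two conventions come in here. Charges are IAO charges and bond orders are Wiberg bond orders in the IAO basis. Energies are given in electronic energy at B3LYP-D3(BJ)/def2-SVP in the gas phase, unless something else is named, and a barrier is counted from the minimum at the reactant end of the path.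

Now I walk the path. I watch N1-O6 and C7-O2. 25% into the stretch of the path in which the bonds change, the electronic energy at B3LYP-D3(BJ)/def2-SVP in the gas phase stands at 37.9 kcal/mol above the minimum at the reactant end of the path; C8-N1 is 2.22 Å long (bond order 0.10), C8-C3 is 1.50 Å long (0.92), N1-O6 is 1.81 Å long (0.55), C7-O2 is 1.91 Å long (0.39).

Where does the transition state lie? The transition state comes at 34% of the stretch of the path in which the bonds change. The forecast that only N1-O6 would be substantially broken at the saddle does not hold: C7-O2 is already substantially broken before that point. The blind forecast that the transition state would be central holds: the four forming and breaking bonds have made 44% of their change in bond order at the transition state, on average: by that measure (under 40% early, over 60% late) it is central; where it lies on the way, in per cent of the stretch, is another measure.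

How high is the saddle? The calculation finds a 43.8 kcal/mol barrier in electronic energy above the minimum at the reactant end of the path at ωB97M-V/def2-TZVP//B3LYP-D3(BJ)/def2-SVP in the gas phase. Beside it stands a 40.8 kcal/mol barrier in electronic energy above the minimum at the reactant end of the path at B3LYP-D3(BJ)/def2-SVP in the gas phase. The blind forecast of 31.0 kcal/mol for the barrier in electronic energy above the minimum at the reactant end of the path at B3LYP-D3(BJ)/def2-SVP in the gas phase lies 9.8 kcal/mol under the calculated value.

Do the four bonds change together or one after the other? Along the path C8-N1 lags behind N1-O6, and along the path C8-C3 lags behind C7-O2. Each bond has its own mark on the stretch. C7-O2 is half changed at 20% of the stretch of the path in which the bonds change, and N1-O6 is half changed at 27% of that stretch. By this measure, the forecast that N1-O6 would give way before C7-O2 does not hold. C8-N1 is half changed at 58% of that stretch, and C8-C3 is half changed at 62% of that stretch. The blind forecast that C7-O2 would change before C8-N1 along the path holds: along the path C7-O2 changes before C8-N1. The forecast that the path would run in two stages does not hold: the path has a single stage.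

I turn to C8-N1 and C8-C3. 99% into the stretch of the path in which the bonds change, the electronic energy at B3LYP-D3(BJ)/def2-SVP in the gas phase stands at 14.8 kcal/mol below the minimum at the reactant end of the path; C8-N1 is 1.45 Å long (bond order 0.92), C8-C3 is 2.05 Å long (0.08), N1-O6 is 2.73 Å long (0.00), C7-O2 is 2.57 Å long (0.01).

The point at 99% of that stretch is not the path's end: its energy stands 29.7 kcal/mol above the minimum at the product end of the path. The computed step has a -44.5 kcal/mol reaction energy in electronic energy between the minima at the two ends of the path at B3LYP-D3(BJ)/def2-SVP in the gas phase.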